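`CC(C)(C)[C:5](/[CH:3]=[CH:1]\[CH:4]=[CH2:7])=[O:8]`

Notes to self, from the drawing: a tert-butyl group sits on the carbonyl carbon C5, and a bare methylene, C7, stands at the other end of the chain: `CC(C)(C)[C:5](/[CH:3]=[CH:1]\[CH:4]=[CH2:7])=[O:8]>>CC(C)(C)[C:5]1=[CH:3][CH:1]=[CH:4][CH2:7][O:8]1`. The step drawn here, read from left to right, is a 6 pi electrocyclic ring closure.

The left side is one open-chain molecule, a dienone. C5 carries the carbonyl oxygen O8, and the chain runs on through C3, C1 and C4 to C7, with double bonds between C3 and C1 and between C4 and C7. The double bond between C3 and C1 is drawn cis, with C5 and C4 on the same side of it. The right side is also one molecule, a six-membered ring of five carbons and one oxygen. The new bond on the product side is C7-O8, and it closes that ring. No atom pair joined on the left is wholly parted on the right; the double bonds change places. C5-O8 drops to a single bond, so the carbonyl group is gone and O8 is a ring ether oxygen. C7-C4 drops to a single bond, and C7 becomes the ring's methylene. C1-C3 drops to a single bond. C3-C5 rises to a double bond, and C4-C1 rises to a double bond. On the right, the tert-butyl group stands on a ring carbon bonded to O8, and that carbon, C5, is now part of a carbon-carbon double bond.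

Both reaction energies are differences between the reactant and the product, each at its lowest located minimum, product side less reactant side; geometries, harmonic frequencies and energies are all computed at B3LYP-D3(BJ)/def2-SVP in the gas phase; in this class one molecule becomes another. This step's reaction energy is -0.3 kcal/mol in electronic energy and 1.5 kcal/mol with zero-point energy: a correction of +1.8 kcal/mol. Zero-point energy is what vibrations hold even at absolute zero; the number of molecules stays the same, so no free motion is traded for vibration: the correction comes from vibrations that have grown stiffer or softer. Over 14,077 computed steps of every class in which one molecule becomes another (up to 26 non-hydrogen atoms), around a median of 0.0 kcal/mol, four in five of the corrections lie from -0.9 kcal/mol to +1.8 kcal/mol; for a step whose class is not counted, that gives: the electronic reaction energy as it stands, margin 1.8 kcal/mol. Among 178 counted steps of this class the median correction is +1.9 kcal/mol; +1.6 kcal/mol to +2.1 kcal/mol holds four in five; this step's own correction lies inside that range. To estimate the reaction energy with zero-point energy of a further step of this class, add 1.9 kcal/mol to its electronic reaction energy and allow 0.3 kcal/mol, as far as that range reaches from the median; neither margin says how accurate a reaction energy is at this level: each measures the spread of the correction. This step by the coarser rule: -0.3 kcal/mol unchanged, against 1.5 kcal/mol from the calculation, a gap of 1.8 kcal/mol, inside that rule's margin of 1.8 kcal/mol. By the class's median, -0.3 kcal/mol plus 1.9 kcal/mol, the estimate for this step is 1.6 kcal/mol: a gap of 0.1 kcal/mol to the computed 1.5 kcal/mol, inside the class's margin of 0.3 kcal/mol; of the two the class's rule lands nearer.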